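`C/[CH:9]=[CH:10]\Cl.N#Cc1cccc([C:1](=[O:2])[O:7][OH:3])c1`

When the aryl group on C1 is exchanged, does anything reach the oxygen atoms where the bonds are made and broken? To judge that, start from the reaction as drawn for the 3-cyanophenyl member: `C/[CH:9]=[CH:10]\Cl.N#Cc1cccc([C:1](=[O:2])[O:7][OH:3])c1>>C[C@H:9]1[C@@H:10](Cl)[O:3]1.N#Cc1cccc([C:1]([OH:2])=[O:7])c1`. The other member brings the acid `Clc1ccc([C:1](=[O:2])[O:7][OH:3])cc1` to the same alkene, `C/C=C\Cl`.

Reading the drawing, O3-O7 breaks and O3-H3 breaks, while C9-O3, C10-O3 and H3-O2 form. The one change is the group on C1: a 3-cyanophenyl group in one member, a 4-chlorophenyl group in the other. As drawn, C1 keeps all its neighbours. It is joined to O2, which takes up H3, and to O7, which loses its bond to O3. The group therefore stands next to atoms that change their bonds, and away from C9 and C10.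

What has to be known at the outset is whether the exchange touches the barrier at all. Here, unless something else is named, barriers are counted from the separated molecules and given in electronic energy, in the gas phase, at ωB97M-V/def2-TZVP//B3LYP-D3(BJ)/def2-SVP. In the calculation, from the 4-chlorophenyl member to the 3-cyanophenyl member the barrier in electronic energy above the separated molecules at ωB97M-V/def2-TZVP//B3LYP-D3(BJ)/def2-SVP in the gas phase goes down by 1.4 kcal/mol, from 25.0 kcal/mol to 23.6 kcal/mol.

That number is silent on the bonds, and following them calls for a measure: bond orders are Wiberg bond orders in the IAO basis, at B3LYP-D3(BJ)/def2-SVP. Where on the path do the two saddle points stand? The transition state is early in both members.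

O3-O7 starts on O7, a neighbour of C1, and it is the bond to test next. How does it stand against the bonds of the moving hydrogen? At the transition state of the 4-chlorophenyl member, H3-O2 is less advanced than O3-O7, and at the transition state of the 4-chlorophenyl member, O3-H3 is less advanced than O3-O7. Turning to the cyano compound, O3-O7 is further along than H3-O2 at the transition state of the 3-cyanophenyl member, and O3-O7 is further along than O3-H3 at the transition state of the 3-cyanophenyl member.

C9 and C10 lie away from the group. How do their new bonds to O3 stand against O3-H3? At the transition state of the 4-chlorophenyl member, C9-O3 is further along than O3-H3, and at the transition state of the 4-chlorophenyl member, O3-H3 is less advanced than C10-O3. For the cyano compound, C9-O3 is further along than O3-H3 at the transition state of the 3-cyanophenyl member, and C10-O3 is further along than O3-H3 at the transition state of the 3-cyanophenyl member.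

Those are rankings inside each member, and a sceptic still has to ask how the members compare bond by bond. The two members are about the same in the mean share of their change in bond order that the several forming and breaking bonds have made, the share of its change in bond order that C9-O3 has made, the share of its change in bond order that C10-O3 has made, the share of its change in bond order that H3-O2 has made, the share of its change in bond order that O3-H3 has made, the share of its change in bond order that O3-O7 has made and the synchronicity, all at the transition state.

Where does the step end? The reaction energy in electronic energy between the separate, relaxed molecules of the two sides at ωB97M-V/def2-TZVP//B3LYP-D3(BJ)/def2-SVP in the gas phase for the 4-chlorophenyl member, -51.8 kcal/mol, and that for the 3-cyanophenyl member, -52.4 kcal/mol, are about the same.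

One question remains: does the gap in the barriers survive when the energies come from the level of the geometry itself? The barrier in electronic energy above the separated molecules at B3LYP-D3(BJ)/def2-SVP in the gas phase for the 4-chlorophenyl member, 13.1 kcal/mol, is higher than that for the 3-cyanophenyl member, 11.8 kcal/mol.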